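`CC(C)[C:6]1=[C:10](Cl)[C:2](=[O:8])[C:7](=[O:9])[O:4]1>>CC(C)[C:6]([C:10](Cl)=[C:2]=[O:8])=[O:4].[C-:7]#[O+:9]`

`Fc1cccc([C:6]2=[C:10](Cl)[C:2](=[O:8])[C:7](=[O:9])[O:4]2)c1>>[O+:9]#[C-:7].Fc1cccc([C:6](=[O:4])[C:10](Cl)=[C:2]=[O:8])c1`

As drawn, from left to right, either reaction is a loss of carbon monoxide from a furan-2,3-dione to an alpha-oxoketene.

The isopropyl member and the 3-fluorophenyl member share one five-membered ring of four carbons and one oxygen, and each labelled atom has the same place in both. The ring oxygen O4 is bonded to C6 and to C7. C6 carries a double bond to C10, and C10 carries the chlorine. C2 and C7 stand side by side as carbonyl carbons, with O8 on C2 and O9 on C7. Two bonds break in each reaction: O4-C7 and C7-C2. Both are ring bonds and both end at C7. C7 leaves the ring with O9 as carbon monoxide, a product common to the two reactions, and C7-O9 rises to a triple bond. What remains of the ring is an open chain. O4-C6 rises to a double bond, and O4 becomes a ketone oxygen on C6. C10-C6 drops to a single bond. C2-C10 rises to a double bond, giving the ketene unit of C10, C2 and O8, with the chlorine on C10. The one group that is changed stands on C6. In the isopropyl member it is an isopropyl group, attached through its central carbon; in the 3-fluorophenyl member it is a benzene ring, attached through a ring carbon, with fluorine meta to that carbon. Neither breaking bond touches C6, which is next to O4, an end of the O4-C7 bond. In the organic product of each member, the group stands on the ketone carbon C6.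

A gap is called only where it is larger than 1.0 kcal/mol; every barrier below is an electronic energy in the gas phase; either member's barrier starts from the reactant at its lowest located minimum; one set of geometries, from B3LYP-D3(BJ)/def2-SVP, serves both levels.

The isopropyl member's barrier stands at 30.7 kcal/mol and the 3-fluorophenyl member's at 35.1 kcal/mol at B3LYP-D3(BJ)/def2-SVP: the two lie 4.4 kcal/mol apart, and the isopropyl member has the lower barrier.

At ωB97M-V/def2-TZVP the calculation gives 31.0 kcal/mol for the isopropyl member and 32.8 kcal/mol for the 3-fluorophenyl member; the gap is 1.8 kcal/mol, and the lower barrier is the isopropyl member's.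

With the change of level the isopropyl member's barrier moves by +0.3 kcal/mol and the 3-fluorophenyl member's by -2.3 kcal/mol; the gap between the two, counted as the 3-fluorophenyl member's barrier less the isopropyl member's, changes from +4.4 kcal/mol to +1.8 kcal/mol, by 2.6 kcal/mol.

With 345 pairs of 238 reactions of this class counted, the median size of a barrier's move is 0.7 kcal/mol, that of a gap's move 0.5 kcal/mol; 1.9 kcal/mol or less holds for eight of ten gaps; among the 196 pairs with a called gap at B3LYP-D3(BJ)/def2-SVP the order is the same at ωB97M-V/def2-TZVP for 171, the other way round for 2 and too close to call for 23; this pair is one of those counted.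

When a further pair of the class is taken up, what the gap is at B3LYP-D3(BJ)/def2-SVP serves as the estimate at ωB97M-V/def2-TZVP, and 1.9 kcal/mol is what eight of ten keep within; a barrier by itself moves by 0.7 kcal/mol in the median, more than a gap (0.5 kcal/mol) but less than twice as far; the 1.9 kcal/mol comes from the spread of the gaps' moves and holds nothing of the error of either level.

Worked on this pair: a move of 2.6 kcal/mol, beyond the 1.9 kcal/mol that eight of ten keep; the order of the two holds, with the isopropyl member the lower at B3LYP-D3(BJ)/def2-SVP as at ωB97M-V/def2-TZVP.

How often such an estimate holds was counted on some computed cases of the class; for further cases it may hold less often.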